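In `O=C1C[C@@H:1]2[C@H]1[NH:2]2>>O=C1C[C-:1]2[C@H]1[NH2+:2]2`, C1 carries the hydrogen H1 and stands one atom from a ketone carbon, with a methylene group between them, and its direct neighbour N2 carries a hydrogen of its own. A hydrogen-nitrogen bond forms and a carbon-hydrogen bond breaks: this pattern the step shares with the other members of its class, steps that start from one molecule, all from two public data sets, all recomputed at one level. The sorting looks at the changing bonds and at which of them share an atom, at nothing beyond in the molecule; the members hold up to 9 non-hydrogen atoms.

The reactant `O=C1C[C@H:1]2[NH:2][C@@H]12` is a small bicyclic ketone. Its four-membered ring runs through the ketone carbon, the methylene group, C1 and a second ring-fusion carbon, which bears one hydrogen and is bonded directly to the ketone carbon. N2 bridges C1 and that second carbon and closes a three-membered ring with them, so the bond between the two carbons belongs to both rings. Neither C1 nor N2 carries a formal charge in the reactant. The step takes place between these two bonded neighbours: C1-H1 breaks and N2-H1 forms. What is new in the product `O=C1C[C-:1]2[NH2+:2][C@@H]12` lies in these two atoms: C1 now bears no hydrogen and a formal negative charge, and N2 bears two hydrogens and a formal positive charge. The two opposite charges stand on directly bonded atoms.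

Measured from the minimum at the reactant end of the path, the two barriers share one level, B3LYP-D3(BJ)/def2-SVP in the gas phase, which also gave geometries and harmonic frequencies; in this class one molecule passes through the saddle point. The zero-point energy is the vibrational energy left at absolute zero; the saddle point's share less the starting point's is added to the electronic barrier. In electronic energy the barrier is 66.7 kcal/mol, with zero-point energy 63.0 kcal/mol: this step's correction comes to -3.7 kcal/mol. -3.7 kcal/mol is the median correction over 197 of the class's steps, and -4.3 kcal/mol to -3.2 kcal/mol holds four in five of them; the step told here lies inside that range. An estimate for a further step of the class: its electronic barrier with 3.7 kcal/mol taken off, give or take 0.6 kcal/mol; at least four counted steps in five bear that out. Here: 66.7 kcal/mol less 3.7 kcal/mol leaves 63.0 kcal/mol, against 63.0 kcal/mol computed: 0.0 kcal/mol apart, inside the margin.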